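The labelled reaction `c1cc(C2OCCO2)[n:6][c:1]([N:9]=[N+:3]=[N-:4])c1>>c1cc(C2OCCO2)[n:6]2[n:4][n:3][n:9][c:1]2c1` starts from a pyridine whose ring nitrogen N6 stands between two substituted carbons: C1 carries the azide group, and the carbon on the other side of N6 carries a dioxolane ring. As drawn, from left to right, this step is an azide-tetrazole ring closure.

The reactant is a single molecule, so the step is intramolecular: all the reacting atoms belong to one pyridine and the azide group attached to it. The azide chain runs from C1 through N9 and N3 to N4. N9 is the atom bonded to C1, N3 is the central atom with the formal positive charge, and N4 is the terminal atom with the formal negative charge, bonded to N3 alone. N6 has two ring neighbours in the reactant, C1 and the carbon bearing the dioxolane ring. The three remaining ring positions are unsubstituted carbons, each with one hydrogen, and one of them is the other ring neighbour of C1. The dioxolane ring is a five-membered cyclic acetal, joined to the pyridine through its carbon between the two oxygens; none of its atoms is among the reacting atoms. One new bond forms, N6-N4, and a five-membered ring closes from N6, N4, N3, N9 and C1. The product is a bicyclic tetrazole fused to the six-membered ring, the two rings sharing C1 and N6. N6 now bears three ring bonds, N4 has the two neighbours N3 and N6, and the formal charges of the azide group are gone. C1-N9 gains double-bond character, and N3-N4 is now a ring bond of the tetrazole.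

Barriers from the reactant at its lowest located minimum, in electronic energy, in the gas phase, on geometries optimised at B3LYP-D3(BJ)/def2-SVP. At B3LYP-D3(BJ)/def2-SVP this step's barrier is 20.7 kcal/mol, at B3LYP-D3(BJ)/def2-TZVP 20.3 kcal/mol: a move by -0.4 kcal/mol. Of its class 355 steps are computed alike: for them that move has a median of -0.1 kcal/mol, and eight of ten lie between -0.5 kcal/mol and +0.7 kcal/mol: this step lies inside that span. The class's median move, -0.1 kcal/mol, is small: what counts on a next step of this class computed alike is the allowance: the barrier at B3LYP-D3(BJ)/def2-SVP with the median added came within 0.8 kcal/mol of the barrier at B3LYP-D3(BJ)/def2-TZVP in eight of ten or more of these steps. Tried on this step: 20.6 kcal/mol expected, 20.3 kcal/mol found at B3LYP-D3(BJ)/def2-TZVP: off by 0.3 kcal/mol, inside the allowance.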